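`CCC[C:3]#[N+:6][N-:1][C:9](OC)=[CH2:7]`

C3-C7 is the bond that has to be made in `CCC[C:3]#[N+:6][N-:1][C:9](OC)=[CH2:7]>>CCC[C:3]1=[N:6][N:1]=[C:9](OC)[CH2:7]1`, and the drawing marks no bond as broken. The other changes on the drawing are changes of bond type along the chain of atoms between those two carbons. C3-N6 starts as a triple bond and ends as a double bond. N1-C9 rises to a double bond. C9-C7 drops to a single bond. N1-N6 is drawn as a single bond on both sides.

In the reactant, C3 carries the propyl chain and N6 carries a formal plus charge, while N1 carries a formal minus charge. C9 carries the methoxy group, and C7 is a methylene end with two hydrogens. In the drawn product those formal charges are gone, and C7 is bonded to both C3 and C9. The product is a five-membered ring with two carbon-nitrogen double bonds. The propyl chain stays on C3 and the methoxy group stays on C9.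

The step drawn here, read from left to right, is a 1,5-electrocyclisation of an N-vinyl nitrile imine.

A chemist who has to make this ring wants to know how high the step is and where along the way its top lies. A note on the numbers: here the level is B3LYP-D3(BJ)/def2-SVP in the gas phase, energies are told in electronic energy and a barrier is measured from the minimum at the reactant end of the path, save where something else is named, and charges are IAO charges and bond orders are Wiberg bond orders in the IAO basis.

The atoms to watch are C3 and C7, the two carbons at the ends of the open chain. 2% of the way along the stretch of the path in which the bonds change, the electronic energy at B3LYP-D3(BJ)/def2-SVP in the gas phase lies 10.8 kcal/mol above the minimum at the reactant end of the path; C3-C7 measures 2.74 Å (bond order 0.13).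

Where does the transition state lie in the making of C3-C7? 27% of the stretch of the path in which the bonds change lies before the transition state. How far has the bond change come at that point? Judged by how far the bond change has come at the transition state, 24% (under 40% early, over 60% late), the transition state is early; the per cent of the stretch says where it lies on the way, which is another measure.

How high is the barrier to reach it? The climb comes out as a 14.1 kcal/mol barrier at B3LYP-D3(BJ)/def2-SVP in the gas phase, in electronic energy, above the minimum at the reactant end of the path. Beside it stands an 11.5 kcal/mol barrier at ωB97M-V/def2-TZVP//B3LYP-D3(BJ)/def2-SVP in the gas phase, in electronic energy, above the minimum at the reactant end of the path. The path runs in one stage.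

How far along the stretch does C3-C7 reach the middle of its change? C3-C7 has made half of its change by 48% of the stretch of the path in which the bonds change.

Look again at C3 and C7. 73% of the way along the stretch of the path in which the bonds change, the electronic energy at B3LYP-D3(BJ)/def2-SVP in the gas phase lies 7.4 kcal/mol below the minimum at the reactant end of the path; C3-C7 measures 1.95 Å (bond order 0.80). The point at 73% of that stretch is not the path's end: its energy stands 36.2 kcal/mol above the minimum at the product end of the path. The calculation gives a reaction energy of -43.6 kcal/mol at B3LYP-D3(BJ)/def2-SVP in the gas phase, in electronic energy, between the minima at the two ends of the path. This step's reaction energy is better taken from ωB97M-V/def2-TZVP, which on the same geometries gives -54.3 kcal/mol.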